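Put yourself in the forecaster's seat. You get the structures, the bonds that change, the level, the medium and the question, and you get no number from the calculation. Here is the step as drawn: `CO[B:6](OC)[C@@H:2]1[CH:8]=[CH:3][CH:9]=[C:7]1C#N>>CO[B:6](OC)[C@H:8]1[CH:2]=[C:7](C#N)[CH:9]=[CH:3]1`. What can you read off it? B6 carries two methoxy groups and sits on C2, a ring carbon that bears one hydrogen in a five-membered ring. C2 has C8 and C7 as its ring neighbours, and the cyano group stands on C7. On the left, the ring double bonds are C8-C3 and C9-C7. On the right, they are C2-C7 and C3-C9, and boron sits on C8. So the bond B6-C2 breaks and the new bond B6-C8 forms.

The step drawn here, read from left to right, is a [1,5]-sigmatropic shift of a boryl group around a cyclopentadiene ring.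

What would you make of this with no computer at hand? The forecaster pictured a bridged transition state with boron over the ring bond between C2 and C8. It reasoned that the empty p orbital on boron should overlap with both carbons at once. The forecaster argued that the lone pairs of the methoxy groups would feed that orbital, and that this should weaken the bridging and raise the barrier. It guessed a single figure for the free-energy barrier on those grounds of a slowed migration.

And the cyano group? The forecaster reasoned that it should be conjugated along the whole diene in the reactant and with only one double bond in the product. It concluded that the product should lie a little above the reactant. The forecaster inferred that B6-C2 should be just a bit longer than B6-C8 at the transition state, with each a partial carbon-boron bond. The forecaster judged that this asymmetry would be small and that the transition state should be central.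

Now to the calculation. Energies are given in free energy (low modes after Grimme, 1 M) at M06-2X/def2-TZVP//B3LYP-D3(BJ)/def2-SVP in the gas phase, unless something else is named, and a barrier is counted from the reactant at its lowest located minimum. Between the two ends of the step it places a 2.2 kcal/mol reaction energy in free energy (low modes after Grimme, 1 M) between the separate, relaxed molecules of the two sides at M06-2X/def2-TZVP//B3LYP-D3(BJ)/def2-SVP in the gas phase.

How high is the climb? The calculation gives a barrier in free energy (low modes after Grimme, 1 M) above the reactant at its lowest located minimum at M06-2X/def2-TZVP//B3LYP-D3(BJ)/def2-SVP in the gas phase that comes to 13.4 kcal/mol. The blind forecast of 17.0 kcal/mol for the barrier in free energy (low modes after Grimme, 1 M) above the reactant at its lowest located minimum at M06-2X/def2-TZVP//B3LYP-D3(BJ)/def2-SVP in the gas phase was 3.6 kcal/mol too high.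

Next, the lengths, and you start with the bond that breaks. In the optimised structures you find B6-C2 measuring 1.61 Å at the reactant end of the path, then B6-C2 measuring 1.83 Å at the transition state. The forecast of 2.02 Å for B6-C2 was 0.19 Å too long.

What about the bond that forms? The saddle-point geometry has B6-C8 measuring 1.83 Å. The forecast of 1.98 Å for B6-C8 was 0.15 Å too long, which counts as a hit. You also find B6-C8 measuring 1.61 Å at the product end of the path. B6-C8 at the transition state, 1.83 Å, and B6-C2, 1.83 Å, are about the same.

Now for the electrons. The charges are IAO charges and the bond orders are of Wiberg's kind, in the IAO basis, at B3LYP-D3(BJ)/def2-SVP. The two bonds to boron appear as B6-C8 with a bond order of 0.47 at the transition state and B6-C2 with a bond order of 0.46. Around the ring you see C2-C7 with a bond order of 1.26 and C3-C9 with a bond order of 1.48. Beside them stand C8-C3 with a bond order of 1.30 and C9-C7 with a bond order of 1.36.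

What do the atoms carry? The path runs from C2 with a charge of -0.26 e at the reactant end of the path to C2 with a charge of -0.19 e at the transition state. On the neighbouring carbon it runs from C8 with a charge of -0.12 e at the reactant end of the path to C8 with a charge of -0.19 e at the transition state. Boron shows B6 with a charge of 0.51 e at the reactant end of the path and B6 with a charge of 0.51 e at the transition state.

How far have the bonds come, then? B6-C8 has covered 52% of the way to its product bond order, and B6-C2 has covered 49% of the way to its product bond order. On average the two forming and breaking bonds stand at 51% of their change in bond order, with a synchronicity of 0.97 at the transition state. The path has a single stage. The blind forecast that the transition state would be central holds: the saddle point is central.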